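Which groups sit at the reacting atoms? In the alkyne `CCOC(=O)C(C)(C)[C:9]#[CH:2]`, C2 is the terminal carbon and bears one hydrogen. C9 bears a quaternary carbon, which carries two methyl groups and the ethyl ester group. In the sulfenic acid `C[S:8][OH:1]`, S8 bears a methyl group and O1, and O1 bears H1.

What do the two molecules give? The product is drawn as `CCOC(=O)C(C)(C)[C:9](=[CH2:2])[S@:8](C)=[O:1]`.

The step drawn here, read from left to right, is a syn addition of a sulfenic acid to an alkyne over five centres, giving the vinyl sulfoxide.

Which bonds change, and between which atoms? O1-H1 breaks, and H1 passes to C2, where the new bond C2-H1 forms. C9-S8 forms in the same step. C2-C9, drawn triple in the alkyne, is drawn double in the product.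

What is new in the product? C2 is now a methylene end with two hydrogens, and C9 bears S8 as well as the quaternary carbon. S8 bears the methyl group, C9 and O1, with the sulfur-oxygen bond drawn double, and it is drawn with a defined configuration.

The geometries come from B3LYP-D3(BJ)/def2-SVP; the barriers, electronic energies in the gas phase, count from the separated molecules.

At M06-2X/def2-TZVP this step's barrier is 11.1 kcal/mol, at ωB97M-V/def2-TZVP 10.5 kcal/mol: a move by -0.6 kcal/mol.

In its class 338 steps are computed alike, median move -0.6 kcal/mol; the middle eight tenths reach from -1.1 kcal/mol to -0.3 kcal/mol: this step lies inside that span.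

An estimate for a next step of the class computed alike: its barrier at M06-2X/def2-TZVP and the class's median on top, 0.5 kcal/mol either way, for the barrier at ωB97M-V/def2-TZVP; eight of ten or more of the counted steps bear that out.

If nothing is added, this step's barrier at M06-2X/def2-TZVP is 0.6 kcal/mol off the one at ωB97M-V/def2-TZVP; adding the median gives 10.5 kcal/mol and leaves 0.0 kcal/mol: within the allowance.

This step belongs to the 338 steps counted.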